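On `O=C/[CH:7]=[CH:8]/C(F)(F)F` a formyl group sits on C7 and a trifluoromethyl group on C8, the two carbons of the double bond. On `C=CC[N+:1](=[CH2:2])[O-:6]` C2 carries two hydrogens, O6 is bonded to N1 alone, and N1 between them bears an allyl group. In the other member an ethyl group stands on N1. The reaction as drawn is `C=CC[N+:1](=[CH2:2])[O-:6].O=C/[CH:7]=[CH:8]/C(F)(F)F>>C=CC[N:1]1[CH2:2][C@H:7](C=O)[C@@H:8](C(F)(F)F)[O:6]1`. C2-C7 forms, O6-C8 forms, and a ring of five atoms closes.

What is changed, and where does it sit? The varied group stands on N1, an atom in neither forming bond. N1 is bonded directly to C2 and O6, the two atoms of the dipole that each gain a new bond.

What should the change do to the barrier? The forecaster reasoned that an ethyl group should be a slightly stronger donor than an allyl group and should give the ethyl member a slightly lower barrier. The forecaster concluded that the two barriers would be about the same, with no real preference for either member.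

Unless something else is named, an energy here is an electronic energy at ωB97M-V/def2-TZVP on geometries from B3LYP-D3(BJ)/def2-SVP in the gas phase and a barrier is counted from the separated molecules. The blind forecast that the two barriers would come out about the same does not hold: the barrier in electronic energy above the separated molecules at ωB97M-V/def2-TZVP//B3LYP-D3(BJ)/def2-SVP in the gas phase for the ethyl member, 6.0 kcal/mol, is higher than that for the allyl member, 4.7 kcal/mol. In the calculation, the barrier in electronic energy above the separated molecules at ωB97M-V/def2-TZVP//B3LYP-D3(BJ)/def2-SVP in the gas phase of the allyl member lies 1.3 kcal/mol below that of the ethyl member. On the size of that gap, the blind forecast of 0.4 kcal/mol for the gap between the two barriers in electronic energy above the separated molecules at ωB97M-V/def2-TZVP//B3LYP-D3(BJ)/def2-SVP in the gas phase came out 0.9 kcal/mol too small.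

What do the two transition states look like? In the allyl member the reacting atoms form a ring of five atoms, exo with the formyl group as reference and s-trans. In the ethyl member the reacting atoms form a ring of five atoms, exo with the formyl group as reference and s-trans.

How far have C2-C7 and O6-C8 come at that point? The bond orders are of Wiberg's kind, in the IAO basis, at B3LYP-D3(BJ)/def2-SVP. The transition state is early in both members. Measured this way, the two members are about the same in the mean share of their change in bond order that the two forming bonds have made, the share of its change in bond order that C2-C7 has made, the share of its change in bond order that O6-C8 has made and the synchronicity, all at the transition state.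

Where does the step end? The allyl member ends at `C=CCN1C[C@H](C=O)[C@@H](C(F)(F)F)O1`, the ethyl member at `CCN1C[C@@H](C=O)[C@H](C(F)(F)F)O1`. The reaction energy in electronic energy between the separate, relaxed molecules of the two sides at ωB97M-V/def2-TZVP//B3LYP-D3(BJ)/def2-SVP in the gas phase for the ethyl member, -34.1 kcal/mol, is higher than that for the allyl member, -35.2 kcal/mol.

How far do the barriers hang on the method? The optimised structures give another pair of barriers: the barrier in electronic energy above the separated molecules at B3LYP-D3(BJ)/def2-SVP in the gas phase for the ethyl member, 0.8 kcal/mol, is higher than that for the allyl member, -0.7 kcal/mol.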